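`CC(C)(C)O[C@H:1]1[CH:5]=[CH:7][CH2:9]1>>CC(C)(C)O/[CH:1]=[CH:5]/[CH:7]=[CH2:9]`

`O=C(C(F)(F)F)[C@H:1]1[CH:5]=[CH:7][CH2:9]1>>O=C(C(F)(F)F)/[CH:1]=[CH:5]/[CH:7]=[CH2:9]`

Each of the two reactions drawn here, read from left to right, is an electrocyclic ring opening of a cyclobutene.

One thing differs between the two drawings: the group on C1. In the tert-butoxy member that group is a tert-butyl group on an oxygen, and the oxygen is bonded to C1. In the trifluoroacetyl member it is a ketone carbonyl, bonded to C1 through the carbonyl carbon, with a trifluoromethyl group on the other side of that carbon. The rest of the two starting molecules is the same. Each holds a ring of four carbons with a single double bond. Round the ring the atoms run C1, C5, C7, C9, with C5-C7 as the double bond and C9 as a methylene carbon. In both reactions C1-C9 breaks and the ring opens. C5-C7 drops to a single bond, C1-C5 rises to a double bond, and so does C7-C9. The changed group stands directly on C1, an atom at one end of the bond that breaks. The products are open chains of four carbons, with a methylene end at C9 and the group on C1 at the other end, drawn trans across C1-C5. The tert-butoxy member gives a dienyl tert-butyl ether, the trifluoroacetyl member a dienyl trifluoromethyl ketone.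

The kind of energy and the level stay the same throughout: electronic energy, at B3LYP-D3(BJ)/def2-SVP; no structure is optimised anew in the solvent model: the geometries are the gas-phase ones; a gap is called only where it is larger than 1.0 kcal/mol; the zero of both barriers is the reactant at its lowest located minimum.

In the gas phase the calculation gives 23.4 kcal/mol for the tert-butoxy member and 30.2 kcal/mol for the trifluoroacetyl member, a gap of 6.8 kcal/mol with the tert-butoxy member as the lower.

The barriers in a conductor-like polarizable continuum model of toluene are 23.3 kcal/mol for the tert-butoxy member and 29.6 kcal/mol for the trifluoroacetyl member, a gap of 6.3 kcal/mol with the tert-butoxy member as the lower.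

Going from the gas phase to the conductor-like model of toluene, the barrier of the tert-butoxy member moves by -0.1 kcal/mol, that of the trifluoroacetyl member by -0.6 kcal/mol; with its sign, as the trifluoroacetyl member's barrier less the tert-butoxy member's, the gap reads +6.8 kcal/mol and then +6.3 kcal/mol: a move of 0.5 kcal/mol.

Among 177 counted pairs that 120 reactions of the class form, by size, the median move is 0.1 kcal/mol for a barrier and 0.1 kcal/mol for a gap, and eight gaps of ten move by 0.2 kcal/mol or less; where the gap is called in the gas phase, in 110 pairs, the order holds in the conductor-like model of toluene in 108, turns in none and is too close to call in 2; this pair is among those counted.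

Should a further pair of this class come up, what the gap is in the gas phase serves as the estimate in the conductor-like model of toluene, and eight of ten stay within 0.2 kcal/mol of that; a barrier by itself moves by 0.1 kcal/mol in the median, no further than a gap (0.1 kcal/mol); what is counted is what the change of medium does to a pair's gap, not the error of the continuum model.

With 0.5 kcal/mol, the move of this pair's gap lies beyond the allowance of 0.2 kcal/mol; the tert-butoxy member has the lower barrier in the gas phase and in the conductor-like model of toluene alike: the order holds.

How often such an estimate holds was counted on some computed cases of the class; for further cases it may hold less often.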